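How do I tell which way round this azide adds to the ketone, and how high is the barrier each way?

Start with what is drawn. The azide is `Clc1ccc([N:7]=[N+:5]=[N-:8])cc1`: N7 carries the chlorophenyl ring, N5 sits in the middle of the chain, and N8 at the open end carries no group at all. The ketone is `C=CC(=O)[CH:4]=[CH2:2]`, with two vinyl groups on one carbonyl carbon. One vinyl group reacts. In it, C4 is joined to the carbonyl carbon, and C2 is a plain methylene end. Each partner therefore brings one substituted atom and one unsubstituted end, and the two can meet in two ways.

One way is this: `Clc1ccc([N:7]=[N+:5]=[N-:8])cc1.C=CC(=O)[CH:4]=[CH2:2]>>C=CC(=O)[C@@H:4]1[N:8]=[N:5][N:7](c2ccc(Cl)cc2)[CH2:2]1`. Here N7-C2 and N8-C4 form, and the substituted carbon C4 ends up on the terminal nitrogen N8. The other way is this: `Clc1ccc([N:7]=[N+:5]=[N-:8])cc1.C=CC(=O)[CH:4]=[CH2:2]>>C=CC(=O)[C@H:4]1[N:7](c2ccc(Cl)cc2)[N:5]=[N:8][CH2:2]1`. Here N7-C4 and N8-C2 form, and C4 ends up on the substituted nitrogen N7, with the carbonyl group and the chlorophenyl ring on neighbouring ring atoms. Either way C2-C4 and N5-N7 each drop to a single bond, and the product is a five-membered ring of three nitrogens and two carbons.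

What would one expect from the structures alone? The forecaster mistakenly reasoned that the highest occupied orbital of the azide would be concentrated on N8, when in an azide the larger coefficient is on the substituted nitrogen, here N7. It reasoned that the lowest unoccupied orbital of the ketone would have its largest coefficient on C2. The forecaster argued that this supposed orbital match would pair N8 with C2. The forecaster judged that the match would outweigh any contact between the aryl ring and the carbonyl group. The forecaster expected that the substituted carbon at substituted nitrogen path would have the lower barrier.

Unless something else is named, barriers are counted from the separated molecules and given in electronic energy, in the gas phase, at ωB97M-V/def2-TZVP//B3LYP-D3(BJ)/def2-SVP. As for the barriers, the blind forecast that the substituted carbon at substituted nitrogen path would have the lower barrier does not hold: the barrier in electronic energy above the separated molecules at ωB97M-V/def2-TZVP//B3LYP-D3(BJ)/def2-SVP in the gas phase on the substituted carbon at substituted nitrogen path, 15.5 kcal/mol, and that on the substituted carbon at terminal nitrogen path, 14.8 kcal/mol, are about the same.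

Now walk to each transition state. At each one the reacting atoms form a ring of five atoms, and the carbonyl group on C4 is s-cis. Bond orders are Wiberg bond orders in the IAO basis, at B3LYP-D3(BJ)/def2-SVP.

Take the path with C4 on N8. Its optimised structure has N7-C2 at 2.05 Å and N8-C4 at 2.24 Å at the transition state of the substituted carbon at terminal nitrogen path. In bond order, N7-C2 has made 39% of its change in bond order, and N8-C4 has made 31% of its change in bond order.

Now take the path with C4 on N7. Here the computed structure has N7-C4 at 2.24 Å and N8-C2 at 1.95 Å at the transition state of the substituted carbon at substituted nitrogen path. In bond order, N7-C4 has made 29% of its change in bond order, and N8-C2 has made 47% of its change in bond order. Within this one structure, the two new bonds can be set against each other: at the transition state of the substituted carbon at substituted nitrogen path, N8-C2 is further along than N7-C4.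

Where do the two saddle points stand along their paths? The transition state is early in both paths.

How far apart are the two barriers? The barrier in electronic energy above the separated molecules at ωB97M-V/def2-TZVP//B3LYP-D3(BJ)/def2-SVP in the gas phase of the substituted carbon at terminal nitrogen path and that of the substituted carbon at substituted nitrogen path lie 0.7 kcal/mol apart, which counts as about the same. The substituted carbon at terminal nitrogen path and the substituted carbon at substituted nitrogen path lie too close to name a winner.

What of the two products, the ring with C4 on N8 and the ring with C4 on N7? The reaction energy in electronic energy between the separate, relaxed molecules of the two sides at ωB97M-V/def2-TZVP//B3LYP-D3(BJ)/def2-SVP in the gas phase on the substituted carbon at substituted nitrogen path, -30.5 kcal/mol, and that on the substituted carbon at terminal nitrogen path, -30.8 kcal/mol, are about the same.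

Finally, put this beside the gap you have just read: the barrier in electronic energy above the separated molecules at B3LYP-D3(BJ)/def2-SVP in the gas phase on the substituted carbon at substituted nitrogen path, 9.2 kcal/mol, and that on the substituted carbon at terminal nitrogen path, 9.2 kcal/mol, are about the same.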